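`c1ccc([SiH2:6][CH2:3][C:8]#[N:1])cc1`

A: Silicon Si6 carries a phenyl group and two hydrogens. Its remaining bond goes to C3, a methylene carbon, and C3 stands next to the cyano group C8-N1.

B: And the change as drawn?

A: The reaction is `c1ccc([SiH2:6][CH2:3][C:8]#[N:1])cc1>>c1ccc([SiH2:6][N:1]=[C:8]=[CH2:3])cc1`. Si6-N1 forms and Si6-C3 breaks. C3-C8 gains double-bond character, and the triple bond C8-N1 is drawn as a double bond in the product.

B: What class is that?

A: As drawn, from left to right, this step is a 1,3 shift of silicon from carbon to nitrogen in alpha-silyl nitriles.

B: How high should the climb be, from the structures alone?

A: The forecaster reasoned that the cyano group must bend out of linearity before the nitrogen lone pair can reach silicon. That cost should be partly offset by the contact of the lone pair with silicon and by the weakness of the silicon-carbon bond being broken.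

B: And the energy of the product?

A: The forecaster reasoned that the product would trade a weaker silicon-carbon bond for a stronger silicon-nitrogen bond. Against that, the strong nitrile triple bond would have to become a cumulene. The forecaster concluded that the two isomers should lie close in energy, with the nitrile slightly favoured and the step mildly uphill.

B: How high is the saddle point, then?

A: First the convention: here the level is ωB97M-V/def2-TZVP//B3LYP-D3(BJ)/def2-SVP in the gas phase, energies are told in electronic energy and a barrier is measured from the reactant at its lowest located minimum, save where something else is named. The saddle point stands at a barrier of 52.0 kcal/mol above the reactant at its lowest located minimum, in electronic energy at ωB97M-V/def2-TZVP//B3LYP-D3(BJ)/def2-SVP in the gas phase. The blind forecast of 30.0 kcal/mol for the barrier in electronic energy above the reactant at its lowest located minimum at ωB97M-V/def2-TZVP//B3LYP-D3(BJ)/def2-SVP in the gas phase proved 22.0 kcal/mol too low.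

B: What of zero-point energy?

A: With that correction the saddle point stands at a barrier of 50.6 kcal/mol above the reactant at its lowest located minimum, in electronic energy with zero-point energy at ωB97M-V/def2-TZVP//B3LYP-D3(BJ)/def2-SVP in the gas phase.

B: Next, the thermal terms?

A: They give a barrier of 50.4 kcal/mol above the reactant at its lowest located minimum, in enthalpy at ωB97M-V/def2-TZVP//B3LYP-D3(BJ)/def2-SVP in the gas phase. The step to free energy brings a barrier of 51.2 kcal/mol above the reactant at its lowest located minimum, in free energy (harmonic, 1 atm) at ωB97M-V/def2-TZVP//B3LYP-D3(BJ)/def2-SVP in the gas phase.

B: And the low modes?

A: The treatment after Grimme yields a barrier of 51.1 kcal/mol above the reactant at its lowest located minimum, in free energy (low modes after Grimme, 1 atm) at ωB97M-V/def2-TZVP//B3LYP-D3(BJ)/def2-SVP in the gas phase.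

B: What does the standard state mean?

A: The standard state of a free energy for a dissolved species is the reference concentration at which that species is counted. The harmonic treatment there has a barrier of 51.2 kcal/mol above the reactant at its lowest located minimum, in free energy (harmonic, 1 M) at ωB97M-V/def2-TZVP//B3LYP-D3(BJ)/def2-SVP in the gas phase. The low-mode treatment there has a barrier of 51.1 kcal/mol above the reactant at its lowest located minimum, in free energy (low modes after Grimme, 1 M) at ωB97M-V/def2-TZVP//B3LYP-D3(BJ)/def2-SVP in the gas phase.

B: From where else can the count start?

A: The path offers a zero of its own, the minimum at its reactant end. Counted from there, the calculation has a barrier of 52.0 kcal/mol above the minimum at the reactant end of the path, in electronic energy at ωB97M-V/def2-TZVP//B3LYP-D3(BJ)/def2-SVP in the gas phase.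

B: Where does the step lead?

A: The path closes on a 10.4 kcal/mol reaction energy between the minima at the two ends of the path, in electronic energy at ωB97M-V/def2-TZVP//B3LYP-D3(BJ)/def2-SVP in the gas phase. The step costs a 10.3 kcal/mol reaction energy between the reactant and the product, each at its lowest located minimum, in electronic energy at ωB97M-V/def2-TZVP//B3LYP-D3(BJ)/def2-SVP in the gas phase. The geometry method has an 8.9 kcal/mol reaction energy between the minima at the two ends of the path, in electronic energy at B3LYP-D3(BJ)/def2-SVP in the gas phase. The blind forecast of 3.0 kcal/mol for the reaction energy in electronic energy between the reactant and the product, each at its lowest located minimum at ωB97M-V/def2-TZVP//B3LYP-D3(BJ)/def2-SVP in the gas phase proved 7.3 kcal/mol too low.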